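The question asks how high the barrier of this step stands and what each number quoted for it means. In `[CH2:6]=[NH+:8][CH2-:9].CC(C)O[CH:2]=[C:1](C)C>>CC(C)O[C@@H:2]1[CH2:9][NH:8][CH2:6][C:1]1(C)C`, C2 carries the isopropoxy group through its oxygen and also one hydrogen, C1 carries two methyl groups, and the methylene carbons C6 and C9 flank the positively charged nitrogen N8. As drawn, from left to right, this step is a 1,3-dipolar cycloaddition of an azomethine ylide to an alkene. The bonds C6-C1 and C9-C2 form and close a five-membered ring, while C1-C2 drops to a single bond and C6-N8 drops to a single bond.

The forecaster reasoned that the ylide would be a very reactive species. It argued that the oxygen on C2 would raise the alkene's occupied orbital and weaken the orbital pairing with a nucleophilic dipole. The forecaster expected the two methyl groups on C1 to burden the new C6-C1 bond as well. The forecaster concluded that these two features would make the barrier taller than in the parent case. The forecaster reasoned that turning the ylide and the alkene into a saturated ring should release much energy. It thought that the lost alkoxy conjugation and the two methyl groups in the ring would take back some of that gain.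

For the energies that come now, the level is ωB97M-V/def2-TZVP//B3LYP-D3(BJ)/def2-SVP in the gas phase, the energies are given in electronic energy and a barrier is counted from the separated molecules, unless something else is named. The calculation gives a 4.7 kcal/mol barrier at ωB97M-V/def2-TZVP//B3LYP-D3(BJ)/def2-SVP in the gas phase, in electronic energy, above the separated molecules. The blind forecast of 11.0 kcal/mol for the barrier in electronic energy above the separated molecules at ωB97M-V/def2-TZVP//B3LYP-D3(BJ)/def2-SVP in the gas phase came out 6.3 kcal/mol too high.

Zero-point energy brings a 6.5 kcal/mol barrier at ωB97M-V/def2-TZVP//B3LYP-D3(BJ)/def2-SVP in the gas phase, in electronic energy with zero-point energy, above the separated molecules. Enthalpy brings a 5.6 kcal/mol barrier at ωB97M-V/def2-TZVP//B3LYP-D3(BJ)/def2-SVP in the gas phase, in enthalpy, above the separated molecules. The free energy comes to an 18.8 kcal/mol barrier at ωB97M-V/def2-TZVP//B3LYP-D3(BJ)/def2-SVP in the gas phase, in free energy (harmonic, 1 atm), above the separated molecules. A separate treatment of the low modes gives a 19.1 kcal/mol barrier at ωB97M-V/def2-TZVP//B3LYP-D3(BJ)/def2-SVP in the gas phase, in free energy (low modes after Grimme, 1 atm), above the separated molecules. The standard state of a free energy for dissolved species is the reference concentration to which that free energy refers, a fixed amount of each species per volume. Changing it gives a 16.9 kcal/mol barrier at ωB97M-V/def2-TZVP//B3LYP-D3(BJ)/def2-SVP in the gas phase, in free energy (harmonic, 1 M), above the separated molecules and a 17.2 kcal/mol barrier at ωB97M-V/def2-TZVP//B3LYP-D3(BJ)/def2-SVP in the gas phase, in free energy (low modes after Grimme, 1 M), above the separated molecules.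

The path ends at a -61.3 kcal/mol reaction energy at ωB97M-V/def2-TZVP//B3LYP-D3(BJ)/def2-SVP in the gas phase, in electronic energy, between the minima at the two ends of the path. The same path also shows a -50.0 kcal/mol reaction energy at B3LYP-D3(BJ)/def2-SVP in the gas phase, in electronic energy, between the minima at the two ends of the path. The separated species come to a -69.6 kcal/mol reaction energy at ωB97M-V/def2-TZVP//B3LYP-D3(BJ)/def2-SVP in the gas phase, in electronic energy, between the separate, relaxed molecules of the two sides. The blind forecast of -50.0 kcal/mol for the reaction energy in electronic energy between the separate, relaxed molecules of the two sides at ωB97M-V/def2-TZVP//B3LYP-D3(BJ)/def2-SVP in the gas phase came out 19.6 kcal/mol too high.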